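`C[C:4]1=[CH:6][CH2:3][S:5](=O)(=O)[CH2:9][CH:7]=[C:10]1C(F)(F)F>>C/[C:4]([CH:6]=[CH2:3])=[C:10](\C(F)(F)F)[CH:7]=[CH2:9].O=[S:5]=O`

`C[C:4]1=[CH:6][CH2:3][S:5](=O)(=O)[CH2:9][CH:7]=[C:10]1C(F)F>>C/[C:4]([CH:6]=[CH2:3])=[C:10](\C(F)F)[CH:7]=[CH2:9].O=[S:5]=O`

The two reactions shown share their class: either one, taken from left to right as drawn, is a cheletropic loss of sulfur dioxide from a 2,7-dihydrothiepine 1,1-dioxide to a hexa-1,3,5-triene whose middle double bond is cis along the chain.

In both reactions the left-hand side is a single molecule, a seven-membered ring built from C4, C6, C3, S5, C9, C7 and C10, with two oxygens on the sulfur S5 and a methyl group on C4. The right-hand side of each reaction has two molecules: sulfur dioxide, made up of S5 and its two oxygens, and an open chain running through C3, C6, C4, C10, C7 and C9, with C3 and C9 as its two ends. Two bonds break, C3-S5 and C9-S5. C3-C6, C4-C10 and C7-C9 each rise to a double bond. C6-C4 and C10-C7 each drop to a single bond. The one group that is changed stands on C10: the trifluoromethyl member carries a trifluoromethyl group there, and the difluoromethyl member carries a difluoromethyl group, with a hydrogen in place of one fluorine. On each side the group sits directly on C10, an atom whose bonds change, and C7 and C9 lie between C10 and S5.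

What is compared throughout is the electronic reaction energy in the gas phase; for both members the reaction energy is taken between the separate, relaxed molecules of the two sides, right-hand side less left-hand side; reactants and products keep the structures optimised at B3LYP-D3(BJ)/def2-SVP, at whichever level their energy is computed; lower means further towards the negative; at 1.0 kcal/mol or less apart, two reaction energies are too close to call.

For the reaction energy at B3LYP-D3(BJ)/def2-SVP the calculation returns 19.4 kcal/mol for the trifluoromethyl member and 18.0 kcal/mol for the difluoromethyl member; the difference comes to 1.4 kcal/mol, and the lower value belongs to the difluoromethyl member.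

At ωB97M-V/def2-TZVP, 27.3 kcal/mol is computed as the reaction energy of the trifluoromethyl member, 26.3 kcal/mol as that of the difluoromethyl member; the two differ by 1.0 kcal/mol: too close to call.

The difference, the difluoromethyl member's reaction energy less the trifluoromethyl member's, is itself a reaction energy: that of a formal exchange, the difluoromethyl member's reaction run forwards and the trifluoromethyl member's run backwards.

Putting ωB97M-V/def2-TZVP in place of B3LYP-D3(BJ)/def2-SVP shifts the trifluoromethyl member's reaction energy by +7.9 kcal/mol and the difluoromethyl member's by +8.3 kcal/mol; with its sign, the difference is -1.4 kcal/mol before and -1.0 kcal/mol after the change, 0.4 kcal/mol apart.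

From 92 reactions of this class 128 pairs were formed and counted: signs aside, the median is 7.9 kcal/mol for a reaction energy's shift and 0.5 kcal/mol for a difference's change, and 1.0 kcal/mol bounds the change in eight pairs out of ten; of 82 pairs with a lower member at B3LYP-D3(BJ)/def2-SVP, that member is still the lower at ωB97M-V/def2-TZVP in 66, the other one in none, and the call is too close in 16; the pairs counted for the class include this pair.

On a further pair from this class, no correction is applied: the difference at B3LYP-D3(BJ)/def2-SVP is taken over at ωB97M-V/def2-TZVP, and eight times out of ten that misses by 1.0 kcal/mol or less; the ranking is kept in 66 of 82 ranked pairs; one reaction energy alone shifts by 7.9 kcal/mol in the median, at least double the 0.5 kcal/mol of a difference; what is measured is the change of level, not the error of either level.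

In this pair the difference changes by 0.4 kcal/mol, within the rule's 1.0 kcal/mol; the ranking that can be given at B3LYP-D3(BJ)/def2-SVP, with the difluoromethyl member lower, is too close to call at ωB97M-V/def2-TZVP.

How often such an estimate holds was counted on some computed cases of the class; for further cases it may hold less often.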